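`[BH3-:7][NH3+:6].C1COC([C:5](C2CC2)=[O:8])O1>>[BH2:7][NH2:6].C1COC([C@@H:5](C2CC2)[OH:8])O1`

`[BH3-:7][NH3+:6].CCC[C:5](C1CC1)=[O:8]>>[BH2:7][NH2:6].CCC[C@@H:5](C1CC1)[OH:8]`

The two reactions shown share their class: either one, taken from left to right as drawn, is a transfer of two hydrogens from an amine borane to a carbonyl group.

The single change between the two reactions is the group on C5: a 1,3-dioxolan-2-yl ring in the 1,3-dioxolan-2-yl member, a propyl chain in the propyl member. The left-hand side of each reaction holds two molecules. One is the amine borane, with H7 on B7, H6 on N6, a formal negative charge on B7 and a formal positive charge on N6. The other is the carbonyl compound, in which C5 carries a double bond to O8, a cyclopropyl ring and the varied group. The right-hand side also holds two molecules. One is an uncharged species in which B7 and N6 each carry two hydrogens. The other is an alcohol, with the former H7 on C5 and the former H6 on O8. Two bonds are present on the right-hand side alone: H6-O8 and H7-C5 form. Two are gone: H6-N6 and B7-H7 break. C5-O8 drops to a single bond. On both sides the varied group is attached directly to C5, an atom whose bonds change, and it stands one bond from O8's neighbour on the left-hand side and on the right-hand side alike.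

The reaction energies compared are electronic ones, for the gas phase; two reaction energies within 1.0 kcal/mol of each other are too close to call; otherwise the more negative one is named as the lower; the structures of reactants and products were optimised once, at B3LYP-D3(BJ)/def2-SVP, and both levels use them; a reaction energy is, for both members, the difference between the separate, relaxed molecules of the two sides, left-hand side subtracted from right-hand side.

At B3LYP/def2-SVP the 1,3-dioxolan-2-yl member shows a reaction energy of -21.2 kcal/mol, the propyl member one of -14.2 kcal/mol; the difference comes to 7.0 kcal/mol, and the lower value belongs to the 1,3-dioxolan-2-yl member.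

At B3LYP-D3(BJ)/def2-SVP the reaction energy of the 1,3-dioxolan-2-yl member is -21.4 kcal/mol and that of the propyl member -14.6 kcal/mol; the two differ by 6.8 kcal/mol, with the 1,3-dioxolan-2-yl member the lower.

The difference, the propyl member's reaction energy less the 1,3-dioxolan-2-yl member's, is itself a reaction energy: that of a formal exchange, the propyl member's reaction run forwards and the 1,3-dioxolan-2-yl member's run backwards.

As the level changes, the 1,3-dioxolan-2-yl member's reaction energy shifts by -0.2 kcal/mol, the propyl member's by -0.4 kcal/mol; the difference between the two changes by 0.2 kcal/mol, from +7.0 kcal/mol to +6.8 kcal/mol.

For this class the count runs over 271 pairs, which draw on 249 reactions: the median shift of a reaction energy is 0.5 kcal/mol in size, the median change of a difference 0.3 kcal/mol; eight in ten differences change by 0.6 kcal/mol or less; 202 pairs can be ranked at B3LYP/def2-SVP, and at B3LYP-D3(BJ)/def2-SVP the ranking is unchanged in 187, reversed in none and lost, as too close, in 15; this pair was itself counted.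

For one more pair from the class, the difference at B3LYP-D3(BJ)/def2-SVP can be put equal to the one at B3LYP/def2-SVP, a rule that is off by 0.6 kcal/mol or less eight times out of ten; of the 202 ranked pairs the ranking survives in 187; the 0.3 kcal/mol of a difference compares with 0.5 kcal/mol for a reaction energy on its own: larger, though not double; what is measured is the change of level, not the error of either level.

Carried over unchanged, this pair's difference would be off by 0.2 kcal/mol, within the 0.6 kcal/mol allowed; at B3LYP/def2-SVP as at B3LYP-D3(BJ)/def2-SVP, the lower reaction energy belongs to the 1,3-dioxolan-2-yl member.

How often such an estimate holds was counted on some computed cases of the class; for further cases it may hold less often.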